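Bonds to sort out in `C1CC1[N+:9](=[CH2:7])[O-:3].CC/[CH:2]=[N:5]/C>>CC[C@H:2]1[O:3][N:9](C2CC2)[CH2:7][N:5]1C`: C7-N5 and O3-C2 are the two that form. C7-N9 drops to a single bond. N5-C2 drops to a single bond too.

The step drawn here, read from left to right, is a 1,3-dipolar cycloaddition of a nitrone to an imine.

Reading the left side: N9 carries the formal plus charge and is bonded to C7, to O3 and to a cyclopropyl ring, while O3 carries the formal minus charge. In the imine, C2 bears an ethyl group and a hydrogen, and N5 bears a methyl group. On the right, `CC[C@H:2]1[O:3][N:9](C2CC2)[CH2:7][N:5]1C` has no formal charges left, and C2, O3, N9, C7 and N5 make up a ring of five atoms. N5 ends up bonded to both C2 and C7, so the two carbons flank it. C2 is the one drawn stereocentre. The saddle point between the two sides is endo: the ethyl group on C2, the imine's carbon, points to the side of N9, the dipole's middle atom.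

Now the barrier. One saddle point, and the barrier can be quoted as several numbers. How high is it? Counted from where? And what happens to it when the same structures go to other levels of theory?

The setting, unless another is named: electronic energy, ωB97M-V/def2-TZVP//B3LYP-D3(BJ)/def2-SVP, the gas phase, with a barrier measured from the separated molecules. The saddle point has an 18.0 kcal/mol barrier at ωB97M-V/def2-TZVP//B3LYP-D3(BJ)/def2-SVP in the gas phase, in electronic energy, above the separated molecules.

The two partners also form a complex, and that gives a second place to start from. Starting there, the saddle point stands at a 20.4 kcal/mol barrier at ωB97M-V/def2-TZVP//B3LYP-D3(BJ)/def2-SVP in the gas phase, in electronic energy, above the complex of the two partners.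

For the gap between the two zeros, go to the level of the geometries, where the saddle point has a 15.7 kcal/mol barrier at B3LYP-D3(BJ)/def2-SVP in the gas phase, in electronic energy, above the separated molecules. Counted from the complex of the two partners the barrier in electronic energy at B3LYP-D3(BJ)/def2-SVP in the gas phase is 4.2 kcal/mol higher than counted from the separated molecules. The depth of the complex is no sharp number here: in a double-zeta basis close partners borrow each other's basis functions, and that lowers both the complex and the transition state by a few kcal/mol against the separated molecules.

Keep that remark with those two zeros. Back now to the separated molecules as the zero, and on to the remaining question.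

Turning to the levels, level after level on the same structures (the saddle point and the minima on both sides, from B3LYP-D3(BJ)/def2-SVP), the barrier in electronic energy above the separated molecules in the gas phase reads 15.7 kcal/mol at B3LYP-D3(BJ)/def2-SVP, 15.4 kcal/mol at M06-2X/6-31G(d), 17.4 kcal/mol at PBE0-D3(BJ)/def2-TZVP, 18.7 kcal/mol at ωB97X-D/6-311+G(d,p) and 18.0 kcal/mol at ωB97M-V/def2-TZVP. One at a time now: with B3LYP-D3(BJ)/def2-SVP as the reference, M06-2X/6-31G(d)//B3LYP-D3(BJ)/def2-SVP moves the barrier, counted from the separated molecules, by no more than 0.3 kcal/mol, in electronic energy in the gas phase: the two values count as about the same. Then, with B3LYP-D3(BJ)/def2-SVP as the reference, PBE0-D3(BJ)/def2-TZVP//B3LYP-D3(BJ)/def2-SVP gives a barrier, counted from the separated molecules, that is 1.7 kcal/mol higher, in electronic energy in the gas phase. And with B3LYP-D3(BJ)/def2-SVP as the reference, ωB97X-D/6-311+G(d,p)//B3LYP-D3(BJ)/def2-SVP gives a barrier, counted from the separated molecules, that is 3.0 kcal/mol higher, in electronic energy in the gas phase.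

Where does the step lead, once the ring is closed? The step has a reaction energy of -14.6 kcal/mol at B3LYP-D3(BJ)/def2-SVP in the gas phase, in electronic energy, between the minima at the two ends of the path. The step has a reaction energy of -20.0 kcal/mol at ωB97M-V/def2-TZVP//B3LYP-D3(BJ)/def2-SVP in the gas phase, in electronic energy, between the minima at the two ends of the path.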